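`CC[B:2](CC)[C@@H:1]1[CH:8]=[CH:4][C:7](C(F)(F)F)=[CH:5]1`

Two ethyl groups stand on the boron atom B2, and B2 is bonded to C1, a ring carbon that also bears a hydrogen, in `CC[B:2](CC)[C@@H:1]1[CH:8]=[CH:4][C:7](C(F)(F)F)=[CH:5]1>>CC[B:2](CC)[C@H:8]1[CH:1]=[CH:5][C:7](C(F)(F)F)=[CH:4]1`. The step drawn here, read from left to right, is a [1,5]-sigmatropic shift of a boryl group around a cyclopentadiene ring. The two sides of this step are mirror images of one molecule, which a drawing without stereo marks does not show: the step is degenerate. In the reactant, C1 is the one saturated carbon of the five-membered ring, and its ring neighbours are C8 and C5, each with one hydrogen. C8 is double-bonded to C4, and C5 is double-bonded to C7, while a single bond joins C4 and C7. C4 bears a hydrogen, and C7 bears the trifluoromethyl group, with C5 lying between C7 and C1. At boron, B2-C1 breaks and B2-C8 forms, so the boron atom ends up on the ring neighbour of its old carbon. In the ring, C8-C4 drops to a single bond and C7-C5 drops to a single bond, while C1-C5 rises to a double bond and C4-C7 rises to a double bond. New in the product is C8 as the saturated ring carbon, bearing a hydrogen and B2, and C1 as an alkene carbon bearing a hydrogen. Electronic energies in the gas phase, barriers from the reactant at its lowest located minimum; both levels on geometries from B3LYP-D3(BJ)/def2-SVP. Between M06-2X/def2-TZVP and ωB97M-V/def2-TZVP this step's barrier moves by +0.8 kcal/mol: from 3.0 kcal/mol to 3.8 kcal/mol. The 92 steps of its class computed alike show +0.9 kcal/mol in the median for that change, eight of ten between +0.1 kcal/mol and +1.4 kcal/mol: this step lies inside that span. For a next step computed alike expect the barrier at ωB97M-V/def2-TZVP within 0.8 kcal/mol of its barrier at M06-2X/def2-TZVP plus the class's median: in eight of ten cases or more a counted step stayed within the allowance. Left as they are, this step's two barriers are 0.8 kcal/mol apart; counting the median in, the sum is 3.9 kcal/mol, the distance 0.1 kcal/mol: within the allowance. None of the 92 steps counted is this step.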